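`C[Si](C)(C)/[CH:1]=[CH:7]/[CH2:8][B:2](Cl)Cl>>C[Si](C)(C)[C@H:1]([CH:7]=[CH2:8])[B:2](Cl)Cl`

`Cl[B:2](Cl)[CH2:8]/[CH:7]=[CH:1]/c1ccco1>>Cl[B:2](Cl)[C@@H:1](c1ccco1)[CH:7]=[CH2:8]`

Taken from left to right as drawn, the one reaction is a 1,3-borotropic shift of an allylboron compound and so is the other.

The single change between the two structures is the group on C1: a trimethylsilyl group in the trimethylsilyl member, a 2-furyl ring in the 2-furyl member. On the left-hand side of each reaction, B2, bearing two chlorines, is bonded to the methylene carbon C8; C8 is bonded to C7; and a double bond joins C7 to C1, which carries the group and one hydrogen. On the right-hand side stands an isomer of that compound: B2 is bonded to C1, and C7 and C8 make up a vinyl group with C8 as its methylene end. For both members the right-hand side has the B2-C1 bond, which is absent on the left-hand side, and the B2-C8 bond is gone. C7-C1 drops to a single bond, and C8-C7 rises to a double bond. The trimethylsilyl group is attached through its silicon, the 2-furyl ring through the ring carbon next to its oxygen. On both sides of each reaction the group stands directly on C1, an atom whose bonds change.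

Reactants and products keep their gas-phase structures, and the solvent model is applied to these in a single-point calculation; a reaction energy is, for both members, the difference between the reactant and the product, each at its lowest located minimum, left-hand side subtracted from right-hand side; lower means further towards the negative; at 1.0 kcal/mol or less apart, two reaction energies are too close to call; neither the kind of energy nor the level changes: each number is an electronic reaction energy at B3LYP-D3(BJ)/def2-SVP.

In the gas phase the reaction energy of the trimethylsilyl member is -5.6 kcal/mol and that of the 2-furyl member 8.8 kcal/mol; the two differ by 14.4 kcal/mol, with the trimethylsilyl member the lower.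

In a conductor-like polarizable continuum model of acetonitrile the trimethylsilyl member shows a reaction energy of -5.9 kcal/mol, the 2-furyl member one of 9.0 kcal/mol, so that the trimethylsilyl member lies 14.9 kcal/mol lower.

Run the 2-furyl member's reaction forwards and the trimethylsilyl member's backwards, on paper: the energy of that exchange is the 2-furyl member's reaction energy less the trimethylsilyl member's.

On going from the gas phase to the conductor-like model of acetonitrile the reaction energy of the trimethylsilyl member shifts by -0.3 kcal/mol, the one of the 2-furyl member by +0.2 kcal/mol; the difference was +14.4 kcal/mol and becomes +14.9 kcal/mol: a change of 0.5 kcal/mol.

Within the class (88 counted pairs from 89 reactions), signs aside, the median is 0.3 kcal/mol for a reaction energy's shift and 0.4 kcal/mol for a difference's change, and 0.7 kcal/mol bounds the change in eight pairs out of ten; a lower member is named in the gas phase in 69 pairs; in the conductor-like model of acetonitrile that member stays lower in 68, gives way in none, and the call is too close in 1; this pair was itself counted.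

For one more pair from the class, take the difference as it stands in the gas phase and use that value in the conductor-like model of acetonitrile: eight pairs out of ten stay within 0.7 kcal/mol; the lower member stays the lower in 68 of 69 pairs that can be ranked; for a single reaction energy the median shift, 0.3 kcal/mol, is not above the 0.4 kcal/mol by which a difference changes; agreement between the two settings is counted; the accuracy of the continuum model is a separate matter.

In this pair the difference changes by 0.5 kcal/mol, within the rule's 0.7 kcal/mol; the trimethylsilyl member stays the lower member, in the gas phase and in the conductor-like model of acetonitrile.

How often such an estimate holds was counted on some computed cases of the class; for further cases it may hold less often.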